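The question is how the step `C[C:4]([CH3:2])=[CH:1]/[C:6](C)=[N:7]/c1cccc(Cl)c1>>C[C:4](=[CH2:2])/[CH:1]=[C:6](/C)[NH:7]c1cccc(Cl)c1` runs from the reactant end of its path to the product end, and how high its barrier stands.

One bond has to be made and one has to be broken: H2-N7 forms and H2-C2 breaks. H2 is the atom that moves. In the reactant it is bonded to C2, the carbon of a methyl group attached to C4. C4 also carries a second methyl group and is joined by a double bond to C1. C1 bears one hydrogen and is joined by a single bond to C6. C6 carries a methyl group of its own and is joined by a double bond to N7, and N7 carries a benzene ring with a chlorine atom in the meta position. Read along the chain, the atoms run C2, C4, C1, C6, N7, so H2 has to travel from one end of a chain of five atoms to the other.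

The drawing also demands a change in the bonds of that chain. C2-C4 rises to a double bond. C4-C1 drops to a single bond. C1-C6 rises to a double bond. C6-N7 drops to a single bond. In the product N7 has three single bonds, to C6, to the former H2 and to the ring, and C2 is a methylene end. The ring, the chlorine atom and the two methyl groups keep their bonds as drawn.

The step drawn here, read from left to right, is a [1,5] sigmatropic shift of hydrogen from a methyl group, cis to the imine carbon and facing the lone pair of nitrogen, to the nitrogen of a 1-azadiene, giving a dienamine.

What is open now are the heights and the places on the path, and the answer comes from following H2 on its way from C2 to N7. Unless something else is named, barriers are counted from the minimum at the reactant end of the path and given in electronic energy, in the gas phase, at B3LYP-D3(BJ)/def2-SVP. By bond order is meant the Wiberg bond order in the IAO basis.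

The atoms to watch are H2, C2 and N7. The point at 6% of the stretch of the path in which the bonds change has an electronic energy at B3LYP-D3(BJ)/def2-SVP in the gas phase of 10.1 kcal/mol above the minimum at the reactant end of the path, with 1.88 Å for H2-N7 (bond order 0.06), 1.10 Å for H2-C2 (0.87).

Where does the transition state lie? The transition state lies at 43% of the stretch of the path in which the bonds change.

How high is the barrier at that saddle point? The calculation gives a barrier of 24.8 kcal/mol in electronic energy above the minimum at the reactant end of the path at B3LYP-D3(BJ)/def2-SVP in the gas phase, and beside it stands a barrier of 29.0 kcal/mol in electronic energy above the minimum at the reactant end of the path at ωB97M-V/def2-TZVP//B3LYP-D3(BJ)/def2-SVP in the gas phase.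

How far have the forming and the breaking bond changed at the transition state? The two forming and breaking bonds have made 52% of their change in bond order at the transition state, on average: by that measure (under 40% early, over 60% late) it is central; where it lies on the way, in per cent of the stretch, is another measure.

H2, C2 and N7 are the atoms to read once more. The point at 74% of the stretch of the path in which the bonds change has an electronic energy at B3LYP-D3(BJ)/def2-SVP in the gas phase of 14.0 kcal/mol above the minimum at the reactant end of the path, with 1.04 Å for H2-N7 (bond order 0.78), 1.77 Å for H2-C2 (0.10). From the point at 74% of that stretch the energy has 10.4 kcal/mol yet to fall to the minimum at the product end of the path. The step comes with a reaction energy that comes to 3.6 kcal/mol in electronic energy between the minima at the two ends of the path at B3LYP-D3(BJ)/def2-SVP in the gas phase.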